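Before any energy is trusted, what do the drawn structures themselves say? In `N[C:7](O)([CH:5]=O)[CH:1]=[CH2:3]` the carbon C7 carries four different neighbours: an amino group, a hydroxyl group, the formyl carbon C5 and the vinyl carbon C1, which is doubly bonded to the terminal methylene C3. In `N/[C:7](O)=[CH:1]/[CH2:3][CH:5]=O` the formyl group sits on C3, while the amino and hydroxyl groups remain on C7. So the formyl group has moved along the three-carbon chain from one end to the other. C7-C5 breaks and C5-C3 forms. C7-C1 rises to a double bond, and C1-C3 drops to a single bond. The reacting atoms are C7, C1, C3 and C5, and at the saddle point they form a ring of four atoms.

What has to be known next? How high is the saddle point above the reactant, and how does the product minimum stand against the reactant minimum? A second question comes with any such number: at which level was it obtained, and what do the other levels say on the same optimised structures? A convention is needed at this point: what follows is electronic energy at B3LYP-D3(BJ)/def2-SVP in the gas phase wherever nothing else is named, with each barrier counted from the minimum at the reactant end of the path.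

At the geometry's own level the calculation finds a barrier in electronic energy above the minimum at the reactant end of the path at B3LYP-D3(BJ)/def2-SVP in the gas phase that comes to 50.2 kcal/mol. For the two ends of the path it yields a reaction energy in electronic energy between the minima at the two ends of the path at B3LYP-D3(BJ)/def2-SVP in the gas phase that comes to -7.0 kcal/mol.

What does the dispersion term contribute here? A single point with that term left out has a barrier in electronic energy above the minimum at the reactant end of the path at B3LYP/def2-SVP//B3LYP-D3(BJ)/def2-SVP in the gas phase that comes to 50.0 kcal/mol. The computed comparison is this: at B3LYP-D3(BJ)/def2-SVP, in electronic energy, the D3(BJ) dispersion term moves the barrier, counted from the minimum at the reactant end of the path, by 0.2 kcal/mol, which counts as about the same. The same single points return a reaction energy in electronic energy between the minima at the two ends of the path at B3LYP/def2-SVP//B3LYP-D3(BJ)/def2-SVP in the gas phase that comes to -8.1 kcal/mol.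

What remains is the level that differs in both its functional and its basis set. For the climb it delivers a barrier in electronic energy above the minimum at the reactant end of the path at M06-2X/def2-TZVP//B3LYP-D3(BJ)/def2-SVP in the gas phase that comes to 51.5 kcal/mol. Between reactant and product minima comes a reaction energy in electronic energy between the minima at the two ends of the path at M06-2X/def2-TZVP//B3LYP-D3(BJ)/def2-SVP in the gas phase that comes to -5.9 kcal/mol. Which way, and by how much, against the geometry's own level? Here, in electronic energy in the gas phase, the change from B3LYP-D3(BJ)/def2-SVP to M06-2X/def2-TZVP//B3LYP-D3(BJ)/def2-SVP raises the barrier, counted from the minimum at the reactant end of the path, by 1.3 kcal/mol.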